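In `[H]/N=[C:2](N)\[N+:6](=[N:1]/[H])[NH-:4]>>[H]/N=[C:2](/N)[NH:4]/[N:6]=[N:1]/[H]`, N4-C2 has to form and C2-N6 has to break. In this step a carbon-nitrogen bond forms and a carbon-nitrogen bond breaks; the steps of its class, steps that start from one molecule, taken from two public data sets and computed anew, all share this pattern of bonds between the same elements. Of a structure only the changing bonds, and which of them have an atom in common, decide on membership; 9 non-hydrogen atoms is the largest member's size.

The reactant is one molecule of six non-hydrogen atoms, one carbon and five nitrogens, drawn with two opposite formal charges that cancel. C2 is its lone carbon. It bears an amino group, a doubly bonded imino nitrogen carrying one hydrogen, and N6 as its third neighbour. N6 holds the positive charge and has three neighbours: C2, N1 through a double bond, and N4 through a single bond. N1 carries one hydrogen. N4 holds the negative charge, carries one hydrogen, and is bonded to N6 alone. C2 and N4 are therefore both neighbours of N6, and no bond joins them in the reactant. N4-C2 forms between these two atoms, and C2-N6 breaks in the same step. The product is an uncharged open chain in which C2 is bonded to N4 in place of N6. N4 now bears C2, N6 and its hydrogen, and N6, with no formal charge, has N4 and N1 as its two neighbours.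

Both barriers count from the minimum at the reactant end of the path, at B3LYP-D3(BJ)/def2-SVP in the gas phase, with geometries and harmonic frequencies of that level; in this class one molecule passes through the saddle point. To the electronic barrier is added the change in zero-point energy, the energy that a molecule's vibrations keep even at absolute zero. In electronic energy the barrier is 42.8 kcal/mol, with zero-point energy 39.4 kcal/mol: this step's correction comes to -3.4 kcal/mol. 49 of this class's steps give a median correction of -2.2 kcal/mol; their middle four fifths span -3.1 kcal/mol to -1.4 kcal/mol; the step told here lies under that range. Taking 2.2 kcal/mol off the electronic barrier of each of these steps gave the one with zero-point energy to within 0.9 kcal/mol in at least four cases in five: the margin to keep. For this step the median correction gives 40.6 kcal/mol, the computed barrier 39.4 kcal/mol: a gap of 1.2 kcal/mol, outside the margin.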